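`C=C/[CH:7]=[CH:4]\[CH:1]=[CH:3]/[CH2:2]C(N)=O>>C=C[CH2:7]/[CH:4]=[CH:1]\[CH:3]=[CH:2]\C(N)=O`

`C=C/[CH:7]=[CH:4]\[CH:1]=[CH:3]/[CH2:2]c1ccc(F)cc1>>C=C[CH2:7]/[CH:4]=[CH:1]\[CH:3]=[CH:2]\c1ccc(F)cc1`

Read from left to right, both reactions drawn here are of one class: each is a [1,5]-sigmatropic hydrogen shift.

The single change between the two structures is the group on C2: a carbamoyl group in the carbamoyl member, a 4-fluorophenyl group in the 4-fluorophenyl member. The carbamoyl group is joined to C2 through its carbonyl carbon, which also bears the amino nitrogen. The 4-fluorophenyl group is joined to C2 through a ring carbon, with fluorine at the opposite ring position. Apart from this group, both reactants are the same open chain of seven carbon atoms: a terminal vinyl group on C7, double bonds between C7 and C4 and between C1 and C3, and C2 as a saturated carbon carrying H2 and one further hydrogen. In both members the H2-C2 bond breaks and the H2-C7 bond forms, so the changed group stands directly on a reacting atom. C2-C3 rises to a double bond, C1-C4 rises to a double bond, C3-C1 drops to a single bond and C4-C7 drops to a single bond. Each product has the terminal vinyl group on saturated C7, and double bonds between C4 and C1 and between C3 and C2, with the carbamoyl or 4-fluorophenyl group on doubly bonded C2.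

Both members' barriers are counted from the reactant at its lowest located minimum; which barrier is the lower is said only for gaps over 1.0 kcal/mol; the barriers are given in electronic energy, all of them at B3LYP-D3(BJ)/def2-SVP; both media use one set of geometries, optimised in the gas phase. For the carbamoyl member the barrier in the gas phase is 37.6 kcal/mol, for the 4-fluorophenyl member it is 35.9 kcal/mol: the 4-fluorophenyl member has the lower barrier, by 1.7 kcal/mol. The barriers in a conductor-like polarizable continuum model of acetonitrile are 37.7 kcal/mol for the carbamoyl member and 36.8 kcal/mol for the 4-fluorophenyl member; at 0.9 kcal/mol apart the two are too close to call. Set against the gas phase, the conductor-like model of acetonitrile moves the carbamoyl member's barrier by +0.1 kcal/mol and the 4-fluorophenyl member's by +0.9 kcal/mol; the 4-fluorophenyl member's barrier less the carbamoyl member's makes a gap of -1.7 kcal/mol before the change and of -0.9 kcal/mol after, a move of 0.8 kcal/mol. Across 155 counted pairs of 114 reactions in this class, a gap moves by 0.2 kcal/mol in the median where a barrier moves by 0.4 kcal/mol (sizes alone), and by 0.6 kcal/mol or less in eight pairs of ten; where the gap is called in the gas phase, in 61 pairs, the order holds in the conductor-like model of acetonitrile in 56, turns in none and is too close to call in 5; this pair is among those counted. If a further pair of this class is in question, the gap in the conductor-like model of acetonitrile is usually found within 0.6 kcal/mol of the gap in the gas phase; a single barrier is another matter: its median move, 0.4 kcal/mol, is at least twice the gap's, 0.2 kcal/mol; how true the continuum model is lies outside these numbers. Here the gap moves by 0.8 kcal/mol, which is beyond the allowance of 0.6 kcal/mol; the 4-fluorophenyl member has the lower barrier in the gas phase; in the conductor-like model of acetonitrile the two are too close to call.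

How often such an estimate holds was counted on some computed cases of the class; for further cases it may hold less often.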